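How many ways can `C=C/C=C/C` and `O=C/C=C/C(F)(F)F` join, and what does each way look like at its transition state?

Begin with the ring of six atoms in which the bonds change. Four of those atoms come from the first molecule, labelled `C/[CH:8]=[CH:9]/[CH:5]=[CH2:2]`: C8 carries the methyl group, C9 and C5 stand in the middle of the chain, and C2 is the methylene end. The other two come from the second molecule, labelled `O=C/[CH:1]=[CH:3]/C(F)(F)F`: C1 carries the aldehyde group and C3 carries the trifluoromethyl group.

The ring closes when each end of the chain, C2 and C8, finds a partner, and there are two ways to pair them. On the ortho paths, C2-C3 and C8-C1 form. On the meta paths, C2-C1 and C8-C3 form. With either pairing, C5-C9 rises to a double bond, while C2-C5, C9-C8 and C3-C1 drop to single bonds.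

Each pairing also comes under two names, exo and endo, and that makes four paths. The exo ortho path leads to `C[C@H]1C=CC[C@@H](C(F)(F)F)[C@@H]1C=O`, the endo ortho path to `C[C@@H]1C=CC[C@@H](C(F)(F)F)[C@@H]1C=O`, the endo meta path to `C[C@H]1C=CC[C@@H](C=O)[C@@H]1C(F)(F)F` and the exo meta path to `C[C@@H]1C=CC[C@@H](C=O)[C@@H]1C(F)(F)F`. Two questions are now open. What do the new bonds look like at each transition state, and what barrier does each path have?

Take the exo ortho path. Its optimised saddle point has C2-C3 at 2.06 Å and C8-C1 at 2.60 Å at the transition state of the exo ortho path. Next comes bond order: the bond orders are of Wiberg's kind, in the IAO basis, at B3LYP-D3(BJ)/def2-SVP. On that measure, the two forming bonds have made 33% of their change in bond order on average at the transition state of the exo ortho path. Now for the height of this pass: the level is ωB97M-V/def2-TZVP//B3LYP-D3(BJ)/def2-SVP in the gas phase and the energies are given in electronic energy, unless something else is named; a barrier is counted from the separated molecules. The calculation finds a 13.5 kcal/mol barrier in electronic energy above the separated molecules at ωB97M-V/def2-TZVP//B3LYP-D3(BJ)/def2-SVP in the gas phase on the exo ortho path.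

Turn to its partner under the other name. The computed structure has C2-C3 at 2.10 Å and C8-C1 at 2.54 Å at the transition state of the endo ortho path, and the two forming bonds have made 32% of their change in bond order on average. This path shows a 12.5 kcal/mol barrier in electronic energy above the separated molecules at ωB97M-V/def2-TZVP//B3LYP-D3(BJ)/def2-SVP in the gas phase on the endo ortho path.

Now the other pairing. The endo meta saddle point has C2-C1 at 2.34 Å and C8-C3 at 2.21 Å at the transition state of the endo meta path, and the two forming bonds have made 34% of their change in bond order on average. This path comes to a 15.1 kcal/mol barrier in electronic energy above the separated molecules at ωB97M-V/def2-TZVP//B3LYP-D3(BJ)/def2-SVP in the gas phase on the endo meta path. In the same way, the exo meta saddle point has C2-C1 at 2.40 Å and C8-C3 at 2.14 Å at the transition state of the exo meta path, and the two forming bonds have made 35% of their change in bond order on average. Its profile shows a 14.5 kcal/mol barrier in electronic energy above the separated molecules at ωB97M-V/def2-TZVP//B3LYP-D3(BJ)/def2-SVP in the gas phase on the exo meta path.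

Set the two ortho paths side by side: the barrier in electronic energy above the separated molecules at ωB97M-V/def2-TZVP//B3LYP-D3(BJ)/def2-SVP in the gas phase of the exo ortho path and that of the endo ortho path lie 1.0 kcal/mol apart, which counts as about the same. For this pair, the endo ortho path and the exo ortho path lie too close to name a winner. And the two meta paths? The barrier in electronic energy above the separated molecules at ωB97M-V/def2-TZVP//B3LYP-D3(BJ)/def2-SVP in the gas phase on the endo meta path, 15.1 kcal/mol, and that on the exo meta path, 14.5 kcal/mol, are about the same. Now cross from one pairing to the other: going from the endo ortho path to the endo meta path raises the barrier in electronic energy above the separated molecules at ωB97M-V/def2-TZVP//B3LYP-D3(BJ)/def2-SVP in the gas phase by 2.6 kcal/mol, from 12.5 kcal/mol to 15.1 kcal/mol. Likewise, going from the endo ortho path to the exo meta path raises the barrier in electronic energy above the separated molecules at ωB97M-V/def2-TZVP//B3LYP-D3(BJ)/def2-SVP in the gas phase by 2.0 kcal/mol, from 12.5 kcal/mol to 14.5 kcal/mol. All four barriers lie within a range of 2.6 kcal/mol between the lowest and the highest value of the barrier in electronic energy above the separated molecules at ωB97M-V/def2-TZVP//B3LYP-D3(BJ)/def2-SVP in the gas phase in the series.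

What do the four reactions give back once the ring is closed? In rising order of the reaction energy in electronic energy between the separate, relaxed molecules of the two sides at ωB97M-V/def2-TZVP//B3LYP-D3(BJ)/def2-SVP in the gas phase: the exo ortho path, -47.0 kcal/mol, and the endo meta path, -46.6 kcal/mol, and the exo meta path, -46.3 kcal/mol, and the endo ortho path, -46.2 kcal/mol, about the same.

Back to the saddle points, one question at a time. Which new bond has come further on the ortho paths? At the transition state of the exo ortho path, C8-C1 is less advanced than C2-C3, and at the transition state of the endo ortho path, C8-C1 is less advanced than C2-C3. How evenly do the two new bonds form on each path? In rising order of the synchronicity at the transition state: the endo ortho path, 0.64, and the exo ortho path, 0.65, about the same; the exo meta path, 0.82, and the endo meta path, 0.84, about the same. And where does each saddle point stand along its path? The transition state is early in all four paths.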